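Bonds to keep straight in `CCC[C@@H:2]([C:1]#[C:7]C)[O:9][S:3]C>>CCC[CH:2]=[C:1]=[C:7](C)[S@@:3](C)=[O:9]`: C7-S3 forms and C2-O9 breaks. The step drawn here, read from left to right, is a [2,3]-sigmatropic rearrangement of a propargylic sulfenate to an allenyl sulfoxide.

Reading the drawing on the left: C2 carries the propyl chain and one hydrogen and is joined to C1 of the triple bond. C7, the other end of that triple bond, carries a methyl group. O9 bridges C2 and S3, and S3 carries the second methyl group. On the right, C1-C2 rises to a double bond and O9-S3 rises to a double bond, while C7-C1, drawn triple in the reactant, is drawn double in the product. C2, C1 and C7 now make up the allene, and S3 sits on C7 with O9 as its sulfoxide oxygen. At the saddle point the reacting atoms C2, C1, C7, S3 and O9 form a ring of five atoms.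

The saddle point and the minima on both sides were optimised at B3LYP-D3(BJ)/def2-SVP, and every other level in these notes is a single point on those geometries. Still open: how high is the barrier at each level, what is the reaction energy at each, and how far does each single-point barrier stand from the one at the geometry's own level?

Convention for these notes: here the level is B3LYP-D3(BJ)/def2-SVP in the gas phase, energies are told in electronic energy and a barrier is measured from the reactant at its lowest located minimum, save where something else is named. The geometry's own level gives the step a 21.9 kcal/mol barrier in electronic energy above the reactant at its lowest located minimum at B3LYP-D3(BJ)/def2-SVP in the gas phase. Now the single points, sorted by name and basis set. The opening one assigns a 23.5 kcal/mol barrier in electronic energy above the reactant at its lowest located minimum at B3LYP/6-31G(d)//B3LYP-D3(BJ)/def2-SVP in the gas phase. Next comes a 20.2 kcal/mol barrier in electronic energy above the reactant at its lowest located minimum at B3LYP-D3(BJ)/6-31G(d)//B3LYP-D3(BJ)/def2-SVP in the gas phase. The step then shows a 29.8 kcal/mol barrier in electronic energy above the reactant at its lowest located minimum at M06-2X/6-31G(d)//B3LYP-D3(BJ)/def2-SVP in the gas phase. Another single point yields a 26.0 kcal/mol barrier in electronic energy above the reactant at its lowest located minimum at M06-2X/def2-TZVP//B3LYP-D3(BJ)/def2-SVP in the gas phase. The final one leaves a 24.1 kcal/mol barrier in electronic energy above the reactant at its lowest located minimum at ωB97M-V/def2-TZVP//B3LYP-D3(BJ)/def2-SVP in the gas phase.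

Now the reaction energies, in the same sequence. The geometry's own level has a reaction energy that comes to 6.8 kcal/mol in electronic energy between the reactant and the product, each at its lowest located minimum at B3LYP-D3(BJ)/def2-SVP in the gas phase. The single points start with a reaction energy that comes to 7.8 kcal/mol in electronic energy between the reactant and the product, each at its lowest located minimum at B3LYP/6-31G(d)//B3LYP-D3(BJ)/def2-SVP in the gas phase. Next stands a reaction energy that comes to 4.5 kcal/mol in electronic energy between the reactant and the product, each at its lowest located minimum at B3LYP-D3(BJ)/6-31G(d)//B3LYP-D3(BJ)/def2-SVP in the gas phase. The step then has a reaction energy that comes to 11.5 kcal/mol in electronic energy between the reactant and the product, each at its lowest located minimum at M06-2X/6-31G(d)//B3LYP-D3(BJ)/def2-SVP in the gas phase. Another entry for my notes is a reaction energy that comes to 2.6 kcal/mol in electronic energy between the reactant and the product, each at its lowest located minimum at M06-2X/def2-TZVP//B3LYP-D3(BJ)/def2-SVP in the gas phase. The run closes on a reaction energy that comes to 0.0 kcal/mol in electronic energy between the reactant and the product, each at its lowest located minimum at ωB97M-V/def2-TZVP//B3LYP-D3(BJ)/def2-SVP in the gas phase.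

Last job: each single-point barrier against the geometry's own level, in the same sequence. To open, set against B3LYP-D3(BJ)/def2-SVP, B3LYP/6-31G(d)//B3LYP-D3(BJ)/def2-SVP raises the barrier, counted from the reactant at its lowest located minimum, by 1.6 kcal/mol; both barriers are in electronic energy in the gas phase. Next, set against B3LYP-D3(BJ)/def2-SVP, B3LYP-D3(BJ)/6-31G(d)//B3LYP-D3(BJ)/def2-SVP lowers the barrier, counted from the reactant at its lowest located minimum, by 1.7 kcal/mol; both barriers are in electronic energy in the gas phase. Then set against B3LYP-D3(BJ)/def2-SVP, M06-2X/6-31G(d)//B3LYP-D3(BJ)/def2-SVP raises the barrier, counted from the reactant at its lowest located minimum, by 7.9 kcal/mol; both barriers are in electronic energy in the gas phase. For the next single point, set against B3LYP-D3(BJ)/def2-SVP, M06-2X/def2-TZVP//B3LYP-D3(BJ)/def2-SVP raises the barrier, counted from the reactant at its lowest located minimum, by 4.1 kcal/mol; both barriers are in electronic energy in the gas phase. Closing the run, set against B3LYP-D3(BJ)/def2-SVP, ωB97M-V/def2-TZVP//B3LYP-D3(BJ)/def2-SVP raises the barrier, counted from the reactant at its lowest located minimum, by 2.2 kcal/mol; both barriers are in electronic energy in the gas phase.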